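What strikes the eye first in `C[S@@+:5]([CH2:9][CH:4]=[CH2:7])[CH-:2]c1cc(F)cc(F)c1>>C[S:5][C@@H:2](c1cc(F)cc(F)c1)[CH2:7][CH:4]=[CH2:9]` is a negatively charged carbon held right beside a positively charged sulfur. C2 carries the formal negative charge, a hydrogen and a difluorophenyl ring. S5 carries the formal positive charge, a methyl group and an allyl chain, with C9 bonded to sulfur and the double bond between C4 and C7. In the product, C2 is bonded to sulfur, to the ring and to C7, and the double bond stands between C4 and C9. No atom of the product has a formal charge, and the methyl group stays on sulfur. C7-C2 forms and C9-S5 breaks in the same step, while C4-C9 gains double-bond character and C7-C4 drops to a single bond.

The step drawn here, read from left to right, is a [2,3]-sigmatropic rearrangement of an allylic sulfonium or ammonium ylide.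

The groups on the ylide carbon were thought to matter most. The forecaster reasoned that the difluorophenyl ring should delocalize the negative charge on C2. It reasoned that the ylide would then be fairly stabilized and less nucleophilic than an alkyl-substituted one, and that the barrier should be raised somewhat. A large driving force was expected as well, since the charge-separated ylide should collapse to a neutral sulfide with an ordinary carbon-carbon bond and a regenerated terminal alkene. The forecaster judged that these two influences would have to be balanced to reach a figure for the barrier. The forecaster pictured a strongly exothermic step whose transition state should resemble the reactant. C7-C2 was expected to stand long there, well beyond a normal single bond. C9-S5 should be stretched only modestly from its normal length. The forecaster concluded that the transition state should be early, because the bond breaking would be only partly advanced and the forming bond would remain distant from its final length.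

The calculation now takes over from the structures. The level is ωB97M-V/def2-TZVP//B3LYP-D3(BJ)/def2-SVP in the gas phase and the energies are given in electronic energy, unless something else is named; a barrier is counted from the minimum at the reactant end of the path. For the step itself the calculation finds a barrier in electronic energy above the minimum at the reactant end of the path at ωB97M-V/def2-TZVP//B3LYP-D3(BJ)/def2-SVP in the gas phase that comes to 6.9 kcal/mol. The blind forecast of 13.0 kcal/mol for the barrier in electronic energy above the minimum at the reactant end of the path at ωB97M-V/def2-TZVP//B3LYP-D3(BJ)/def2-SVP in the gas phase lies 6.1 kcal/mol over the calculated value. Across the whole step the energy balance is a -45.6 kcal/mol reaction energy in electronic energy between the minima at the two ends of the path at ωB97M-V/def2-TZVP//B3LYP-D3(BJ)/def2-SVP in the gas phase.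

Geometry and bonding come next. The bond orders are of Wiberg's kind, in the IAO basis and the charges are IAO charges, at B3LYP-D3(BJ)/def2-SVP. The located saddle point has a single imaginary frequency of 123i cm-1. That mode involves both of the drawn bonds: C7-C2 makes up 52% of the stretching of the two forming and breaking bonds in the imaginary mode, and C9-S5 makes up 48% of the stretching of the two forming and breaking bonds in the imaginary mode. The new carbon-carbon bond ends with C7-C2 measuring 1.55 Å at the product end of the path, and the optimised saddle point has C7-C2 measuring 2.94 Å at the transition state. The forecast of 2.30 Å for C7-C2 is 0.64 Å shorter than the calculated value. The breaking bond starts with C9-S5 measuring 1.96 Å at the reactant end of the path, and the saddle point has C9-S5 measuring 2.23 Å at the transition state. The forecast of 2.20 Å for C9-S5 is 0.03 Å shorter than the calculated value and counts as a hit.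

The bonding at the saddle point comes out as a C7-C2 bond order of 0.12 and a C9-S5 bond order of 0.46. Within the allyl unit the same structure has a C4-C9 bond order of 1.24 and a C7-C4 bond order of 1.77. At the ylide carbon the computed charges set a charge of -0.55 e on C2 at the reactant end of the path beside a charge of -0.46 e on C2 at the transition state. At the sulfur atom the comparison sets a charge of 0.71 e on S5 at the reactant end of the path beside a charge of 0.57 e on S5 at the transition state.

How far have the two drawn bonds come? C7-C2 has made 9% of its change in bond order, and C9-S5 has made 34% of its change in bond order. At the transition state, C9-S5 is further along than C7-C2. On average the two forming and breaking bonds stand at 22% of their change in bond order at the transition state, with a synchronicity of 0.43 at the transition state. As to the look of the transition state, the blind forecast that the transition state would be early holds: the transition state is early.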